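How high is the barrier of this step, and how far does the number differ from level to level?

Let us begin with the bonds in the step as drawn, `C/[N:8]=[N+:7](\C)[N-:4]C(=O)C(F)(F)F.COC(=O)[CH:2]=[CH2:1]>>COC(=O)[C@H:2]1[N:4](C(=O)C(F)(F)F)[N:7](C)[N:8](C)[CH2:1]1`. Two bonds have to be made, N8-C1 and N4-C2. No bond breaks outright. N8-N7 drops to a single bond, and C1-C2 drops to a single bond. Read the rest off the structures. The atoms N8, N7 and N4 stand in a chain, with a formal plus charge on N7 and a formal minus charge on N4. N7 and N8 each bear a methyl group, and N4 bears the trifluoroacetyl group. On the other reactant, C2 carries the ester group and C1 is the methylene end. The product has no formal charges, and N4, N7, N8, C1 and C2 make up its five-membered ring. As drawn, from left to right, this step is a 1,3-dipolar cycloaddition of an azimine to an alkene.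

The saddle point and the minima on both sides were optimised at B3LYP-D3(BJ)/def2-SVP in gas phase. At the saddle point the reacting atoms form a ring of five atoms, and the shape is exo, with the ester carbonyl group s-cis to the C1-C2 double bond. Every other level is a single point on those geometries. Two questions are open. How high is the barrier at the level of the geometry? And what do the single points give?

Energies are given in electronic energy at B3LYP-D3(BJ)/def2-SVP in the gas phase, unless something else is named, and a barrier is counted from the separated molecules. For the height of the saddle point, the calculation finds a barrier of 3.5 kcal/mol in electronic energy above the separated molecules at B3LYP-D3(BJ)/def2-SVP in the gas phase. The single point that keeps the basis set and changes the functional yields a barrier of 2.7 kcal/mol in electronic energy above the separated molecules at PBE0-D3(BJ)/def2-SVP//B3LYP-D3(BJ)/def2-SVP in the gas phase. The single point that changes both functional and basis set yields a barrier of 13.4 kcal/mol in electronic energy above the separated molecules at ωB97X-D/def2-TZVP//B3LYP-D3(BJ)/def2-SVP in the gas phase.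

Now the whole step, from the two reactants to the ring. The optimised structures of the two sides give a reaction energy of -47.2 kcal/mol in electronic energy between the separate, relaxed molecules of the two sides at B3LYP-D3(BJ)/def2-SVP in the gas phase. The first single point brings a reaction energy of -55.3 kcal/mol in electronic energy between the separate, relaxed molecules of the two sides at PBE0-D3(BJ)/def2-SVP//B3LYP-D3(BJ)/def2-SVP in the gas phase. The second brings a reaction energy of -45.1 kcal/mol in electronic energy between the separate, relaxed molecules of the two sides at ωB97X-D/def2-TZVP//B3LYP-D3(BJ)/def2-SVP in the gas phase.

Back to the barrier, and to your second question: how far does each single point stand from the level of the geometry? Take them in the same order. For the first, in electronic energy in the gas phase, the change from B3LYP-D3(BJ)/def2-SVP to PBE0-D3(BJ)/def2-SVP//B3LYP-D3(BJ)/def2-SVP moves the barrier, counted from the separated molecules, by 0.8 kcal/mol, which counts as about the same. For the second, in electronic energy in the gas phase, the change from B3LYP-D3(BJ)/def2-SVP to ωB97X-D/def2-TZVP//B3LYP-D3(BJ)/def2-SVP raises the barrier, counted from the separated molecules, by 9.9 kcal/mol.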